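What sits at the reacting atoms comes straight off the drawing: `CO/[CH:8]=[CH:9]\[CH:4]=[CH2:3].N#C[C:7]#[CH:1]>>CO[C@@H:8]1[CH:9]=[CH:4][CH2:3][C:7](C#N)=[CH:1]1`. As drawn, from left to right, this step is a Diels-Alder reaction with an alkyne as the dienophile.

Left side, two molecules. `[CH2:3]=[CH:4]/[CH:9]=[CH:8]\OC` is a chain of four carbons in the order C8, C9, C4, C3, drawn with double bonds at C9-C8 and C3-C4 and a single bond at C4-C9. Its end carbon C8 carries the methoxy group and one hydrogen; its other end, C3, is a methylene end. `[CH:1]#[C:7]C#N` is the alkyne, with its triple bond at C7-C1: C7 carries the cyano group and C1 carries one hydrogen.

Right side, one molecule: `CO[C@@H:8]1[CH:9]=[CH:4][CH2:3][C:7](C#N)=[CH:1]1`, a six-membered carbon ring with one stereocentre, at C8. Two bonds are new, both carbon-carbon single bonds: C3-C7 forms between the methylene end and the cyano-bearing carbon, and C8-C1 forms between the methoxy-bearing carbon and the hydrogen-bearing alkyne carbon. No bond breaks as drawn. C9-C8 drops to a single bond and C3-C4 drops to a single bond, while C4-C9 rises to a double bond. C7-C1 drops to a double bond. In the new ring, C1 separates the methoxy-bearing carbon from the cyano-bearing one.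

Both reaction energies are differences between the separate, relaxed molecules of the two sides, product side less reactant side; throughout this class two molecules become one; energies, geometries and harmonic frequencies alike come from B3LYP-D3(BJ)/def2-SVP, gas phase; each species counts as an ideal gas at 1 atm, 298.15 K. This step has an electronic reaction energy of -61.1 kcal/mol; in free energy it stands at -43.9 kcal/mol: a correction of +17.2 kcal/mol. +14.0 kcal/mol is the entropy term by itself: two freely moving molecules have become one, which trades translation and rotation for vibration; beside the entropy term stands +3.2 kcal/mol of zero-point energy and thermal enthalpy. Across all classes, over 22,021 computed steps in which two molecules become one (none larger than 28 non-hydrogen atoms), the middle one of the corrections is +18.1 kcal/mol; four in five stay between +16.1 kcal/mol and +19.7 kcal/mol; where no class is known, add 18.1 kcal/mol to the electronic reaction energy and keep a margin of 2.0 kcal/mol. The margin is too narrow for some kinds of joining, though, whose correction is only about 15 kcal/mol. Counting this class alone, 121 steps give a median correction of +16.6 kcal/mol, four in five between +15.6 kcal/mol and +19.0 kcal/mol; this step's own correction lies inside that range. With the class known, add 16.6 kcal/mol to a further step's electronic reaction energy to get the one in free energy, with a margin of 2.4 kcal/mol, as far as that range reaches from the median; such a margin covers the correction alone and says nothing of how accurate either reaction energy is. Here the rule by the count of molecules yields -43.0 kcal/mol and the calculation -43.9 kcal/mol: a gap of 0.9 kcal/mol, inside that rule's margin of 2.0 kcal/mol. By the class's rule the estimate is -61.1 kcal/mol plus 16.6 kcal/mol, or -44.5 kcal/mol: a gap of 0.6 kcal/mol to the computed -43.9 kcal/mol, inside that rule's margin of 2.4 kcal/mol; the nearer estimate is the class's.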